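The substrate is `CO[C:9](/[CH:8]=[N:5]/C)=[N+:1]=[N-:7]`, and I start with what hangs on it. C9 carries a methoxy group and the diazo unit, with N1 bonded to C9 and N7 at the open end. As drawn, N1 bears a formal plus charge and N7 a formal minus charge. C8 stands next to C9, carries one hydrogen and has a double bond to N5, the imine nitrogen. N5 carries a methyl group. Leaving out that methyl group and the methoxy group, the backbone runs N5, C8, C9, N1, N7: five atoms in a row, with an imine at one end and a diazo unit at the other. No other reagent appears in the equation, and the whole step, labelled, is `CO[C:9](/[CH:8]=[N:5]/C)=[N+:1]=[N-:7]>>CO[c:9]1[cH:8][n:5](C)[n:7][n:1]1`. Count the atoms on both sides and nothing is lost or added, so substrate and product are isomers. The product is a five-membered ring made of exactly those five atoms, a triazole with the methyl group on N5 and the methoxy group on C9, and it bears no formal charges as drawn.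

In plain words this is a ring closure: N7, the end of the diazo unit, ends up bonded to N5, the imine nitrogen. N5-N7 is the one bond that forms, and it closes the ring. Write the ring with single and double bonds, and C8-C9 gains double-bond character while N5-C8 and C9-N1 drop to single bonds. C9 keeps its methoxy group, N5 its methyl group and C8 its hydrogen. How high is the barrier to that ring closure?

Energies are electronic, at B3LYP-D3(BJ)/def2-SVP; the barrier is counted from the minimum at the reactant end of the path; each number in a solvent rests on single points at the gas-phase geometries and is set against the gas phase; 0.5 kcal/mol or less counts as about the same. The calculation assigns the ring closure a barrier of 6.0 kcal/mol in the gas phase. The path joins the open chain `C/[N:5]=[CH:8]/[C:9](=[N+:1]=[N-:7])OC` to the ring `CO[c:9]1[cH:8][n:5](C)[n:7][n:1]1`. Acetonitrile lowers the barrier by 0.1 kcal/mol in the conductor-like model and lowers it by 0.6 kcal/mol in SMD: the first counts as about the same as in the gas phase. Toluene leaves the barrier unchanged to the tenth of a kcal/mol in the conductor-like model and lowers it by 0.6 kcal/mol in SMD: the first counts as about the same as in the gas phase. N5 and N7 are the atoms that the step joins. Acetonitrile and toluene leave the barrier about where the other does, 0.1 kcal/mol apart, both in the conductor-like model. Charges are IAO charges. The labelled atoms are the five backbone atoms, N1 and N7 of the diazo unit, C9 and C8 of the chain and N5 of the imine, and the bonds that change at them are N5-N7, which forms, and C8-C9, N5-C8, C9-N1 and N1-N7, whose bond orders change. At the transition state the labelled atoms bear 0.14 e less charge, signs aside, than at the reactant end of the path. Take 100 steps computed alike whose labelled atoms bear over 0.10 e less charge, signs aside, at the transition state: acetonitrile in the conductor-like model lowers the barrier in 31 of them, leaves it about the same in 35 and raises it in 34; this step is among the 35 with about the same barrier; in SMD acetonitrile lowers this step's barrier.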